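Two bonds have to break in `COC(=O)[C:8]1=[CH:3][C@H:4]2C[C@@H](SC)[C@@H:7]1[O:5][C:9]2=O>>COC(=O)[C:8]1=[CH:7][C@H](SC)C[CH:4]=[CH:3]1.O=[C:9]=[O:5]`: C4-C9 and C7-O5. No pair of atoms that stands apart in the reactant ends up bonded. The reactant is a lactone that contains a six-membered carbon ring. In that carbon ring C8 bears the methyl ester group and is double-bonded to C3, which carries one hydrogen and is joined to C4. From C4 the ring runs through a methylene carbon to the carbon with the methylthio group, and from there to C7, which is bonded to C8. C4 and C7 each carry one hydrogen, and the lactone links them as well: C4 bears the carbonyl carbon C9, C7 bears the ring oxygen O5, and C9 and O5 are bonded to each other. With the two links gone, C9 and O5 leave as carbon dioxide, and O5-C9 rises to a double bond. In the same step C4-C3 and C8-C7 each rise to a double bond and C3-C8 drops to a single bond. The two new double bonds of the carbon ring flank C3-C8, and C4 and C7 each end as an alkene carbon bearing one hydrogen. This reaction's class has a card (the numbers of one class's reactions, counted together), which rests on 57 reactions of our own computing; each is, as drawn, a retro-Diels-Alder loss of carbon dioxide from the bicyclic adduct of a 2-pyrone and an alkene; without exception they start from the adduct of 2-pyrone, methyl 2-pyrone-3-carboxylate or methyl 2-pyrone-5-carboxylate, and a monosubstituted alkene. At ωB97M-V/def2-TZVP//B3LYP-D3(BJ)/def2-SVP in the gas phase, all energies are electronic; a barrier counts from the minimum at the reactant end of the path. The card's barriers: median 38.5 kcal/mol; eight in ten from 35.9 kcal/mol to 39.8 kcal/mol. How far the median of the others carries as an estimate, the members show: left out in turn and given it, they are missed by 1.1 kcal/mol on the mean; for 81% of them it lies within two kcal/mol. This reaction's own estimate, made without it, is 38.5 kcal/mol. Computed for this reaction itself, the barrier is 35.9 kcal/mol. That lies at the lower edge of the span of the card's middle eight tenths, within 0.1 kcal/mol of that end. Estimate and calculation lie 2.6 kcal/mol apart, the estimate too high; on the mean the card errs by 1.1 kcal/mol, so this miss is the larger. At the saddle point, C4-C9 measures 1.79 Å to 1.84 Å in eight of ten of the card's reactions, 1.83 Å by the card's estimate and 1.80 Å in the calculation; C7-O5 measures 2.12 Å to 2.19 Å in eight of ten of the card's reactions, 2.14 Å by the card's estimate and 2.16 Å in the calculation.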